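`C[C:2]#[N+:9][O-:5].COC(=O)[C:7](F)=[CH2:6]`

Bonds to make: C2-C7 forms and O5-C6 forms, and these are the two new single bonds of the step. Bonds to reduce: C2-N9 drops to a double bond and C7-C6 drops to a single bond. Nothing breaks outright as drawn, so every atom of both molecules ends up in the one product. The whole step with its labels: `C[C:2]#[N+:9][O-:5].COC(=O)[C:7](F)=[CH2:6]>>COC(=O)[C@:7]1(F)[C:2](C)=[N:9][O:5][CH2:6]1`.

One molecule is `C[C:2]#[N+:9][O-:5]`, a chain of C2, N9 and O5 with a methyl group on C2. As drawn, C2 is triple-bonded to N9, N9 carries a positive formal charge, and O5, bonded only to N9, carries a negative one. C2 has no hydrogen: its only neighbours are the methyl carbon and N9.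

The other molecule is `COC(=O)[C:7](F)=[CH2:6]`, an alkene with its double bond between C7 and C6. C6 is a bare methylene end with two hydrogens. C7 is the substituted carbon: it bears a fluorine atom and a methyl ester group, whose carbonyl carbon is bonded directly to C7. C7 has no hydrogen either.

The product is `COC(=O)[C@:7]1(F)[C:2](C)=[N:9][O:5][CH2:6]1`. Going round its five-membered ring, the atoms are C7, C2, N9, O5, C6 and back to C7, with a double bond between C2 and N9. The methyl group stays on C2, which is now a ring carbon between N9 and C7. The fluorine atom and the ester group both stay on C7, now a ring carbon with four different neighbours, drawn as a single stereocentre. C6 is the ring's methylene, between O5 and C7. The two formal charges of the starting chain are gone in the product.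

This reaction's class has a card, which rests on 48 reactions of our own computing; each is, as drawn, a 1,3-dipolar cycloaddition of a nitrile oxide to an alkene, and has a path that joins its two ends; all of them are computed here along the path that bonds the substituted carbon of the alkene to the carbon end of the dipole, pair a nitrile oxide with a 1,1-disubstituted alkene, and vary in the group on the nitrile oxide's carbon and in the group on the acrylate carbon that bears the ester. Energies are electronic energies at ωB97M-V/def2-TZVP//B3LYP-D3(BJ)/def2-SVP in the gas phase; a barrier counts from the separated molecules. The card's median barrier is 11.9 kcal/mol, and eight of ten of its barriers lie between 9.2 kcal/mol and 14.7 kcal/mol. As an estimate for a member left out, the median of the others has a mean absolute error of 1.8 kcal/mol; for 58% of the members it lies within two kcal/mol. Made without this reaction, the estimate is 11.8 kcal/mol. Its calculated barrier is 13.8 kcal/mol. Against the card's middle eight tenths this barrier lies inside the span. The estimate is 2.0 kcal/mol too low; this miss is about as large as the card's mean error, 1.8 kcal/mol. At the saddle point, for C2-C7 the card's middle eight tenths run from 2.20 Å to 2.29 Å, the card's estimate is 2.24 Å, the calculated length 2.19 Å; for O5-C6 the card's middle eight tenths run from 2.11 Å to 2.25 Å, the card's estimate is 2.20 Å, the calculated length 2.16 Å. Judged by how far the bond changes have come, the transition state is early.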